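Let us begin with what sits on the board. One partner is `[CH2:9]=[CH2:6]`, with two methylene ends, C9 and C6, joined by a double bond. The other partner is `[O:2]=[C:3]([O:5][OH:1])c1ccc(F)cc1`. Its O1 carries H1 and is bonded to O5, and O5 sits on the carbonyl carbon C3, whose double bond goes to O2. C3 also carries a benzene ring with a fluorine para to it.

With labels on the reacting atoms, we write the step as `[CH2:9]=[CH2:6].Fc1ccc([C:3](=[O:2])[O:5][OH:1])cc1>>[CH2:9]1[CH2:6][O:1]1.Fc1ccc([C:3]([OH:2])=[O:5])cc1`. The step drawn here, read from left to right, is an epoxidation of an alkene by a peracid (the Prilezhaev reaction).

We can read the bookkeeping straight off the drawing. Three bonds must form: C9-O1, C6-O1 and H1-O2. Two must break: O1-H1 and O1-O5. C9-C6 and C3-O2 each drop to a single bond and O5-C3 rises to a double bond.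

What would one foresee from this alone? The forecaster reasoned that the para fluorine should make O1 somewhat more electrophilic and should lower the barrier a little. It reasoned that ethylene should be a poor nucleophile and that the barrier should not be especially low. The forecaster concluded that the size of the barrier should come from weighing these two effects. On timing, the forecaster reasoned that C6-O1 should change earlier than O1-H1. It expected H1 to move from O1 to O2 only after the saddle. The forecaster concluded that the path would run in two stages, with a late stage of proton transfer. It reasoned that the new bonds should be only partly formed at the saddle and that the oxygen-oxygen bond should be only partly broken. The forecaster concluded that the transition state would be central.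

Now we walk the path, and we fix our terms. Here energies are given in electronic energy at B3LYP-D3(BJ)/def2-SVP in the gas phase and a barrier is counted from the complex of the two partners, unless something else is named. Charges are IAO charges and bond orders are Wiberg bond orders in the IAO basis.

Where does the transition state lie? The transition state is reached at 46% of the stretch of the path in which the bonds change. We look at O1 and H1 here: once 46% of the stretch of the path in which the bonds change lies behind, the electronic energy at B3LYP-D3(BJ)/def2-SVP in the gas phase has come to 19.7 kcal/mol above the complex of the two partners; C9-O1 measures 2.04 Å (bond order 0.34), C6-O1 measures 2.04 Å (0.34), H1-O2 measures 1.58 Å (0.18), O1-H1 measures 1.02 Å (0.69), O1-O5 measures 1.84 Å (0.52).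

How high is this saddle? The climb comes out as a 28.2 kcal/mol barrier in electronic energy above the complex of the two partners at ωB97M-V/def2-TZVP//B3LYP-D3(BJ)/def2-SVP in the gas phase. Beside it stands a 19.7 kcal/mol barrier in electronic energy above the complex of the two partners at B3LYP-D3(BJ)/def2-SVP in the gas phase. The blind forecast of 16.0 kcal/mol for the barrier in electronic energy above the complex of the two partners at B3LYP-D3(BJ)/def2-SVP in the gas phase lies 3.7 kcal/mol under the calculated value.

As for the position of the saddle, the blind forecast that the transition state would be central does not hold: early or late is judged here by the bond orders: on average the several forming and breaking bonds have come 30% of their way at the transition state (early under 40%, late over 60%), which makes it early; the place on the way, in per cent of the stretch, is a second measure.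

Do C9-O1 and C6-O1 keep pace with each other? Along the path C9-O1 and C6-O1 change together. And the two bonds at H1? Along the path H1-O2 and O1-H1 change together. How do O1-O5 and O1-H1 compare? Along the path O1-O5 changes before O1-H1.

Turning to the pair C6-O1 and O1-H1: the blind forecast that C6-O1 would change before O1-H1 along the path has the numbers leaning in its favour: at the saddle they put C6-O1 ahead, though not by enough on every measure for a firm call. The forecast that the path would run in two stages does not hold: the path runs in one stage.

We look at O1, H1 and O5 once more: once 100% of the stretch of the path in which the bonds change lies behind, the electronic energy at B3LYP-D3(BJ)/def2-SVP in the gas phase has come to 25.5 kcal/mol below the complex of the two partners; C9-O1 measures 1.60 Å (bond order 0.88), C6-O1 measures 1.60 Å (0.88), H1-O2 measures 1.01 Å (0.68), O1-H1 measures 1.56 Å (0.17), O1-O5 measures 2.25 Å (0.03).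

The path goes on beyond the point at 100% of that stretch: the energy there is still 32.8 kcal/mol above the minimum at the product end of the path. Over the whole path we find a reaction energy that comes to -58.3 kcal/mol in electronic energy between the minima at the two ends of the path at B3LYP-D3(BJ)/def2-SVP in the gas phase.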